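`CC[C:10]1=[C:7](Cl)[C:1](=[O:9])[C:4](=[O:8])[O:6]1`

The question: follow the step below along its path, and state the order in which the bonds at C4 change, where the transition state lies and how high the barrier is.

The reactant end of the path holds `CC[C:10]1=[C:7](Cl)[C:1](=[O:9])[C:4](=[O:8])[O:6]1`, a five-membered ring with one oxygen atom in it. Going round the ring, the atoms are O6, C10, C7, C1 and C4. C10 carries the ethyl group and C7 carries the chlorine, and these two carbons share the ring's double bond. C1 and C4 are neighbouring carbonyl carbons, with O9 on C1 and O8 on C4. The reaction as drawn is `CC[C:10]1=[C:7](Cl)[C:1](=[O:9])[C:4](=[O:8])[O:6]1>>CC[C:10]([C:7](Cl)=[C:1]=[O:9])=[O:6].[C-:4]#[O+:8]`. The step drawn here, read from left to right, is a loss of carbon monoxide from a furan-2,3-dione to an alpha-oxoketene.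

Reading the two sides against each other, two bonds break, O6-C4 and C4-C1, and both belong to C4. That carbon leaves the ring with O8, and C4-O8 rises to a triple bond. The other ring atoms stay joined as an open chain: O6-C10 rises to a double bond, C7-C10 drops to a single bond and C1-C7 rises to a double bond. C10 keeps the ethyl group, C7 keeps the chlorine, and C1 keeps O9 and becomes the ketene carbon bound to C7. The drawing leaves two things open: the sequence at C4 and the height of the path.

For all heights below, energies are given in electronic energy at B3LYP-D3(BJ)/def2-SVP in the gas phase, unless something else is named, and a barrier is counted from the minimum at the reactant end of the path. For the two bonds at C4, by bond order is meant the Wiberg bond order in the IAO basis.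

The atom to watch along the path is C4, with its bonds to O6 and C1. At 1% of the stretch of the path in which the bonds change the electronic energy at B3LYP-D3(BJ)/def2-SVP in the gas phase is 4.2 kcal/mol above the minimum at the reactant end of the path, with O6-C4 at 1.45 Å (bond order 0.90), C4-C1 at 1.62 Å (0.83).

Do O6-C4 and C4-C1 change together or one after the other? Along the path O6-C4 changes before C4-C1. In the calculation, O6-C4 reaches half of its change at 25% of the stretch of the path in which the bonds change, and C4-C1 reaches half of its change at 43% of that stretch.

The two bonds at C4 come up once more. At 50% of the stretch of the path in which the bonds change the electronic energy at B3LYP-D3(BJ)/def2-SVP in the gas phase is 30.8 kcal/mol above the minimum at the reactant end of the path, with O6-C4 at 2.12 Å (bond order 0.22), C4-C1 at 2.11 Å (0.33). The point at 50% of that stretch is not the path's end: its energy stands 8.1 kcal/mol above the minimum at the product end of the path. The step has a 22.7 kcal/mol reaction energy in electronic energy between the minima at the two ends of the path at B3LYP-D3(BJ)/def2-SVP in the gas phase.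

Where does the transition state lie? The transition state lies at 55% of the stretch of the path in which the bonds change. And how does that place compare with the bond changes? Judged by how far the bond changes have come, the transition state is late. How many stages does the path have? The path runs in one stage.

How high is the barrier at the saddle point? The calculation gives the step a 30.9 kcal/mol barrier in electronic energy above the minimum at the reactant end of the path at B3LYP-D3(BJ)/def2-SVP in the gas phase. Next to that comes a 31.0 kcal/mol barrier in electronic energy above the minimum at the reactant end of the path at ωB97M-V/def2-TZVP//B3LYP-D3(BJ)/def2-SVP in the gas phase.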